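We put the step on the board: `C[C:8]#[N+:1][C-:9](c1ccncc1)[CH:2]=[C:10](C)[CH3:3]>>C/[CH:8]=[N:1]/[C:9](c1ccncc1)=[CH:2]\[C:10](C)=[CH2:3]`. Let us read the neighbourhood of the reacting atoms. C8 is the nitrile carbon, and it carries a methyl group. Past the nitrogen, C9 bears the formal negative charge and a pyridine ring, and it is joined to the vinyl carbon C2. The far vinyl carbon, C10, holds two methyl groups, and C3 is the carbon of one of them.

The step drawn here, read from left to right, is a [1,6] shift of hydrogen from a methyl group, cis to the dipole on the far carbon of the vinyl group, to the nitrile carbon of a C-vinyl nitrile ylide, giving a 2-azatriene.

What has to change? One bond forms, H3-C8, and one breaks, H3-C3. In the chain that links them, the drawing moves the double bonds: C3-C10 rises to a double bond, C2-C9 rises to a double bond, C10-C2 drops to a single bond, and N1-C8 drops from a triple to a double bond. That leaves us with some open questions. How long are the two bonds to the travelling hydrogen at the saddle point? Which of them has come further? What happens in the chain meanwhile? And how high is the climb?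

For reference, we have H3-C3 measuring 1.11 Å at the reactant end of the path and H3-C8 measuring 1.11 Å at the product end of the path. The transition state itself has lengths of 1.42 Å for H3-C8 and 1.31 Å for H3-C3 at the transition state.

Now we need a measure of progress. The charges are IAO charges and the bond orders are of Wiberg's kind, in the IAO basis. H3-C8 has made 43% of its change in bond order at the transition state, and H3-C3 has made 44% of its change in bond order. At the transition state, H3-C3 and H3-C8 are about equally far along.

Turning to the chain, the calculation has a bond order of 1.25 for C3-C10 at the transition state, a bond order of 1.26 for C2-C9 and a bond order of 1.53 for C10-C2. The saddle point is central, and along the path the bonds change in one stage.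

What becomes of the charge on the travelling hydrogen? We compare a charge of 0.13 e on H3 at the reactant end of the path with a charge of 0.12 e on H3 at the transition state.

That brings us to the energies. The setting, unless another is named: electronic energy, B3LYP-D3(BJ)/def2-SVP, the gas phase, with a barrier measured from the reactant at its lowest located minimum. The climb comes out as an 11.2 kcal/mol barrier above the reactant at its lowest located minimum, in electronic energy at B3LYP-D3(BJ)/def2-SVP in the gas phase.

Where does the step end? The calculation arrives at a reaction energy of -17.8 kcal/mol between the reactant and the product, each at its lowest located minimum, in electronic energy at B3LYP-D3(BJ)/def2-SVP in the gas phase.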